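Two bonds have to be made in `C[N:2]=[N+:4]=[N-:6].C[C:3](C1CC1)=[CH2:1]>>C[N:2]1[N:4]=[N:6][C@:3](C)(C2CC2)[CH2:1]1`: N2-C1 and N6-C3. No bond is drawn as breaking. C1-C3 drops to a single bond, and N2-N4 drops to a single bond. Reading the left side, the azide is a chain of three nitrogens: N2 carries a methyl group, N4 stands in the middle with a formal positive charge, and N6 at the end holds a formal negative charge. The alkene has a methylene end at C1, and C3 at the other end of the double bond carries a methyl group and a cyclopropyl ring. The drawing joins N2 to C1 and N6 to C3, so the two chain ends of the azide close onto the two alkene carbons. The new ring holds five atoms, in the sequence N2, N4, N6, C3, C1, and the double bond that remains in it lies between N4 and N6. The formal charges have gone from the drawn product. C3 now bears four different groups: N6, C1, the methyl group and the cyclopropyl ring. The methyl group on N2 stays on N2, and the cyclopropyl ring comes through unchanged as drawn.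

The step drawn here, read from left to right, is a 1,3-dipolar cycloaddition of an azide to an alkene.

For what comes next, unless the sentence names something else, read every energy as electronic energy at B3LYP-D3(BJ)/def2-SVP in the gas phase and every barrier as measured from the complex of the two partners. Throughout, the bond orders are of Wiberg's kind, in the IAO basis. The pairs of atoms to look at are N2 with C1 and N6 with C3: once 27% of the stretch of the path in which the bonds change lies behind, the electronic energy at B3LYP-D3(BJ)/def2-SVP in the gas phase has come to 19.0 kcal/mol above the complex of the two partners; N2-C1 measures 2.29 Å (bond order 0.19), N6-C3 measures 2.34 Å (0.17).

How high is the top of the path? The calculation gives a 21.0 kcal/mol barrier at B3LYP-D3(BJ)/def2-SVP in the gas phase, in electronic energy, above the complex of the two partners. The same saddle point carries a 25.1 kcal/mol barrier at ωB97M-V/def2-TZVP//B3LYP-D3(BJ)/def2-SVP in the gas phase, in electronic energy, above the complex of the two partners. Where does the transition state lie? The transition state is reached at 42% of the stretch of the path in which the bonds change. How far have the two forming bonds come there? Early or late is judged here by the bond orders: on average the two forming bonds have come 34% of their way at the transition state (early under 40%, late over 60%), which makes it early; the place on the way, in per cent of the stretch, is a second measure. The path runs in one stage.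

Then the bonds to look at are again N2-C1 and N6-C3: once 99% of the stretch of the path in which the bonds change lies behind, the electronic energy at B3LYP-D3(BJ)/def2-SVP in the gas phase has come to 13.2 kcal/mol below the complex of the two partners; N2-C1 measures 1.55 Å (bond order 0.93), N6-C3 measures 1.62 Å (0.89). The path goes on beyond the point at 99% of that stretch: the energy there is still 9.6 kcal/mol above the minimum at the product end of the path. The step carries a reaction energy of -22.8 kcal/mol at B3LYP-D3(BJ)/def2-SVP in the gas phase, in electronic energy, between the minima at the two ends of the path.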